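Which bonds have to be made and broken, label by label, in `CC(=O)[C:9]#[N+:4][O-:2].CC[C:1]#[CH:8]>>CC[c:1]1[c:9](C(C)=O)[n:4][o:2][cH:8]1`? The step drawn here, read from left to right, is a 1,3-dipolar cycloaddition of a nitrile oxide to an alkyne. Two bonds form: C9-C1 and O2-C8. What do you start from? On the left stands the nitrile oxide `CC(=O)[C:9]#[N+:4][O-:2]`, a chain of three atoms: C9 is triple-bonded to N4, and N4 carries O2. N4 bears a formal positive charge, O2 a formal negative one. C9 carries an acetyl group. The other molecule is the alkyne `[CH:8]#[C:1]CC`, with C1 triple-bonded to C8. What sits on those two carbons? C1 bears an ethyl group, C8 a hydrogen. And what has to be broken? No atom parts from its partner: C9-N4 and C1-C8 are drawn triple on the left and as ring bonds on the right. The product `CC[c:1]1[cH:8][o:2][n:4][c:9]1C(C)=O` is an isoxazole, a five-membered ring of O2, N4, C9, C1 and C8, with no formal charges. In it, the acetyl group on C9 and the ethyl group on C1 stand on neighbouring ring carbons. Barriers are told in electronic energy, at B3LYP-D3(BJ)/def2-SVP; every structure stays as optimised in the gas phase; a solvent model changes the energy alone; barriers are heights above the separated molecules. In the gas phase this step's barrier is 8.6 kcal/mol; in a conductor-like polarizable continuum model of acetonitrile it is 11.3 kcal/mol, a shift of +2.7 kcal/mol with the change of medium. With 285 steps of this class counted, the barrier shifts by a median of +2.0 kcal/mol, in eight of ten steps by +1.1 kcal/mol to +2.9 kcal/mol; this step, itself counted, lies within that span. Turning to a further step of this class, the estimate of the barrier in the conductor-like model of acetonitrile is the value in the gas phase plus 2.0 kcal/mol, in most cases within 0.9 kcal/mol (so far does the span reach from its median); the margin is on the shift alone, not on how true the continuum model is. With this step's own numbers the rule reads 8.6 kcal/mol plus 2.0 kcal/mol, or 10.6 kcal/mol; computed in the conductor-like model of acetonitrile, the barrier is 11.3 kcal/mol; the two lie 0.7 kcal/mol apart, inside the margin; the barrier in the gas phase, left as it is, lies 2.7 kcal/mol from the value computed in the conductor-like model of acetonitrile.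

How often such an estimate holds was counted on some computed cases of the class; for further cases it may hold less often.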